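Question: how high is the barrier for the addition shown as `Cl[C:8]#[N+:7][O-:1].C[C:4](C)=[CH:5]Cl>>C[C:4]1(C)[C:8](Cl)=[N:7][O:1][C@H:5]1Cl`, and what does its transition state look like?

On seeing the structures, the forecaster thought of a ring closure in a single step. It reasoned that both new bonds would be made while the two multiple bonds each give up a pi component. The forecaster argued that a step in which nothing breaks outright should have a moderate barrier. It also expected both forming bonds to be still long at the saddle point.

The substituents came next in its reasoning. The forecaster judged that the chlorine on the carbon end of the dipole would make the dipole electrophilic and would keep it reactive. The doubly methylated alkene carbon was thought to be the electron-rich end of the double bond (probably mistakenly, since the methyl groups push the pi density towards the other alkene carbon), so the forecaster judged its pairing with the dipole carbon to be electronically sensible. The forecaster assumed that the two methyl groups would get in the way of the approaching carbon. That should stretch the carbon-carbon contact, it reasoned, and should push the barrier above that of a simple terminal alkene. The chlorine on the other alkene carbon was expected to pull density away and to slow the reaction slightly.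

For the geometry, the forecaster pictured a carbon-carbon distance that would be a little shorter than the carbon-oxygen distance. It expected the pressure of the methyl groups to bring the two values close. Both contacts should still be well short of full bonds, the forecaster concluded, so the transition state should lie early on the path.

Now the structures and the calculation. To name the molecules, partner A is `[O-:1][N+:7]#[C:8]Cl`, which bears O1, N7 and C8, and partner B is `C[C:4](C)=[CH:5]Cl`, which bears C4 and C5. As drawn, C8-C4 forms and O1-C5 forms, and these two bonds close a ring of five atoms that holds O1, N7, C8, C4 and C5. In the product C4 carries both methyl groups, while C5 and C8 carry one chlorine each.

The geometry of the saddle point is the first thing to ask about. The optimised structure has a C8-C4 distance of 2.25 Å at the transition state. For this contact, the forecast of 2.28 Å for C8-C4 is 0.03 Å longer than the calculated value and counts as a hit. The other end of the dipole shows an O1-C5 distance of 2.43 Å. The forecast of 2.34 Å for O1-C5 is 0.09 Å shorter than the calculated value and counts as a hit. For reference, the ring at the end of the path has a C8-C4 distance of 1.52 Å at the product end of the path and an O1-C5 distance of 1.40 Å.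

How far have the bonds come at that point? A word on definitions is needed here: the charges are IAO charges and the bond orders are of Wiberg's kind, in the IAO basis, at B3LYP-D3(BJ)/def2-SVP. By that count, C8-C4 has made 27% of its change in bond order at the transition state, and O1-C5 has made 19% of its change in bond order. Over both, the two forming bonds have made 23% of their change in bond order on average. The old multiple bonds can be read at the same place, with C8-N7 with a bond order of 2.04 and C4-C5 with a bond order of 1.58. On the position of the saddle point along the path, the blind forecast that the transition state would be early holds: this is an early transition state.

What remains is the energy. As convention, the level is ωB97M-V/def2-TZVP//B3LYP-D3(BJ)/def2-SVP in the gas phase and the energies are given in electronic energy, unless something else is named; a barrier is counted from the separated molecules. The ring closure comes with a reaction energy of -61.0 kcal/mol in electronic energy between the separate, relaxed molecules of the two sides at ωB97M-V/def2-TZVP//B3LYP-D3(BJ)/def2-SVP in the gas phase. The climb to the saddle point comes out as a barrier of 12.9 kcal/mol in electronic energy above the separated molecules at ωB97M-V/def2-TZVP//B3LYP-D3(BJ)/def2-SVP in the gas phase. Set against that number, the blind forecast of 14.0 kcal/mol for the barrier in electronic energy above the separated molecules at ωB97M-V/def2-TZVP//B3LYP-D3(BJ)/def2-SVP in the gas phase lies 1.1 kcal/mol over the calculated value and counts as a hit.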